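The drawing `[CH2:3]=[O+:8][O-:7].C1CC1[CH:9]=[CH2:1]>>C1CC1[C@@H:9]1[CH2:3][O:8][O:7][CH2:1]1` places one group beyond hydrogen on the reacting carbons: a cyclopropyl group on C9. The step drawn here, read from left to right, is a 1,3-dipolar cycloaddition of a carbonyl oxide to an alkene. Two molecules stand on the left. The dipole `[CH2:3]=[O+:8][O-:7]` is a chain of three atoms: C3, a methylene end, is double-bonded to O8, which carries the formal positive charge, and O8 is bonded to O7, which carries the formal negative charge. The alkene `[CH2:1]=[CH:9]C1CC1` has C9, bearing one hydrogen and the cyclopropyl group, double-bonded to C1, a methylene end. One uncharged molecule stands on the right, `C1CC1[CH:9]1[CH2:3][O:8][O:7][CH2:1]1`, with a five-membered ring of C9, C3, O8, O7 and C1. New on this side are C3-C9 and O7-C1. C3-O8 drops to a single bond, and C9-C1 drops to a single bond. C9 carries a stereo mark in the first drawing, but it is not a stereocentre: only the labels tell its two arms in the five-membered ring apart. One set of geometries, optimised at B3LYP-D3(BJ)/def2-SVP, serves both levels; electronic energies in the gas phase are used throughout; by reaction energy is meant the difference between the separate, relaxed molecules of the two sides. At B3LYP-D3(BJ)/def2-SVP this step's reaction energy is -66.0 kcal/mol; at B3LYP-D3(BJ)/def2-TZVP it is -59.4 kcal/mol: the reaction energy shifts by +6.6 kcal/mol. Within the class, over 241 counted steps, shifts run from +6.5 kcal/mol to +8.1 kcal/mol in eight cases of ten, with a median of +7.1 kcal/mol; this step, one of those counted, lies inside that span. Given a further step of the class, the class's rule gives its reaction energy at B3LYP-D3(BJ)/def2-TZVP as the one at B3LYP-D3(BJ)/def2-SVP plus 7.1 kcal/mol, give or take 1.0 kcal/mol (how far the span above reaches from its median); the margin tells how well the one level can stand in for the other in this class, not how accurate either is. Applied to this step, the rule turns -66.0 kcal/mol into -58.9 kcal/mol (plus 7.1 kcal/mol); at B3LYP-D3(BJ)/def2-TZVP the calculation gives -59.4 kcal/mol; the difference, 0.5 kcal/mol, is inside the margin. B3LYP-D3(BJ)/def2-TZVP puts this step's reaction energy too high: on the same geometries ωB97M-V/def2-TZVP gives -69.6 kcal/mol.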